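Read the groups at and next to the reacting atoms off the drawing with me: `N#CC[N:4]=[N+:8]=[N-:2].CO[C:3]#[C:6]C>>CO[c:3]1[n:2][n:8][n:4](CC#N)[c:6]1C`. As drawn, from left to right, this step is a 1,3-dipolar cycloaddition of an azide to an alkyne. What do you see on the left? The azide, `N#CC[N:4]=[N+:8]=[N-:2]`, is a chain of three nitrogens. Its inner atom, N4, carries a methylene group, and that methylene carries a cyano group. N8, in the middle, bears the formal positive charge, and the terminal N2 bears the formal negative charge and carries no substituent. The alkyne, `C[C:6]#[C:3]OC`, has two different ends: C3 bears a methoxy group through its oxygen, and C6 bears a methyl group. Which atom meets which? The labels tell you: N4 meets C6, the carbon with the methyl group, and N2 meets C3, the carbon with the methoxy group. N4-C6 and N2-C3 are the two new bonds. And what is new in `CO[c:3]1[n:2][n:8][n:4](CC#N)[c:6]1C`? A five-membered triazole ring has closed, with the methoxy group on C3, the methyl group on C6 and the cyanomethyl group on N4. On geometries from B3LYP-D3(BJ)/def2-SVP throughout: electronic energies in the gas phase, with barriers from the complex of the two partners. +2.3 kcal/mol: by so much this step's barrier moves from B3LYP-D3(BJ)/def2-SVP, 23.8 kcal/mol, to B3LYP-D3(BJ)/def2-TZVP, 26.1 kcal/mol. In its class the 93 steps computed alike have a median move of +1.9 kcal/mol; the middle eight tenths reach from +1.3 kcal/mol to +2.4 kcal/mol: this step lies inside that span. For a next step computed alike, put the B3LYP-D3(BJ)/def2-TZVP barrier at the B3LYP-D3(BJ)/def2-SVP barrier plus the class's median, allowance 0.6 kcal/mol: in the class itself that held for eight of ten or more of the steps. Before anything is added, this step's two barriers stand 2.3 kcal/mol apart; the class's median added gives a sum of 25.7 kcal/mol, 0.4 kcal/mol away: within the allowance. This step is one of the 93 steps counted.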